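I start from the drawing: `[CH2:3]=[N+:6]=[N-:1].C[C:9]#[C:4]c1ccccc1Cl>>C[C:9]1=[C:4](c2ccccc2Cl)[N:1]=[N:6][CH2:3]1`. Two bonds have to be made, C3-C9 and N1-C4. I see no bond that breaks outright as drawn. C3-N6 drops to a single bond. C9-C4 is triple on the left and double on the right. Now I read the product. C3, C9, C4, N1 and N6 close a ring of five atoms. The methyl group stands on C9 and the chlorophenyl ring on C4.

The step drawn here, read from left to right, is a 1,3-dipolar cycloaddition of a diazo compound to an alkyne.

My question is simple. How high is the barrier? Then I have to ask what that word means, since one saddle point can carry several numbers. Does the value move with the level of theory? Does it move with a continuum medium? I fix my convention now. The level is ωB97M-V/def2-TZVP//B3LYP-D3(BJ)/def2-SVP in the gas phase, the energies are given in electronic energy and a barrier is counted from the separated molecules, unless something else is named. On that footing, the calculation finds a 17.9 kcal/mol barrier at ωB97M-V/def2-TZVP//B3LYP-D3(BJ)/def2-SVP in the gas phase, in electronic energy, above the separated molecules.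

Now I hold the structures still and change the method. Keeping the structures of the saddle point and of the minima on both sides as B3LYP-D3(BJ)/def2-SVP gave them, the barrier in electronic energy above the separated molecules in the gas phase is 14.3 kcal/mol at B3LYP-D3(BJ)/def2-SVP, 17.2 kcal/mol at M06-2X/6-311+G(d,p), 16.1 kcal/mol at M06-2X/6-31G(d) and 17.9 kcal/mol at ωB97M-V/def2-TZVP. I want each shift measured from the level that produced the geometries. I take the triple-zeta basis with diffuse functions to begin with. Set against B3LYP-D3(BJ)/def2-SVP, M06-2X/6-311+G(d,p)//B3LYP-D3(BJ)/def2-SVP raises the barrier, counted from the separated molecules, by 2.9 kcal/mol; both barriers are in electronic energy in the gas phase. The same functional with the smaller basis comes next. Set against B3LYP-D3(BJ)/def2-SVP, M06-2X/6-31G(d)//B3LYP-D3(BJ)/def2-SVP raises the barrier, counted from the separated molecules, by 1.8 kcal/mol; both barriers are in electronic energy in the gas phase.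

The medium is my last variable. I begin with a polar solvent and a conductor-like model. Going from the gas phase to a conductor-like polarizable continuum model of acetonitrile at B3LYP-D3(BJ)/def2-SVP, in electronic energy, moves the barrier, counted from the separated molecules, by 0.2 kcal/mol: the two values count as about the same. I keep the solvent and switch the model. Going from the gas phase to the SMD (solvation model based on density) continuum model of acetonitrile at B3LYP-D3(BJ)/def2-SVP, in electronic energy, moves the barrier, counted from the separated molecules, by 0.4 kcal/mol: the two values count as about the same. Now I change the solvent. Going from the gas phase to a conductor-like polarizable continuum model of toluene at B3LYP-D3(BJ)/def2-SVP, in electronic energy, moves the barrier, counted from the separated molecules, by 0.2 kcal/mol: the two values count as about the same. One model remains for this solvent. Going from the gas phase to the SMD (solvation model based on density) continuum model of toluene at B3LYP-D3(BJ)/def2-SVP, in electronic energy, moves the barrier, counted from the separated molecules, by 0.0 kcal/mol: the two values count as about the same.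

That settles the barrier, so I go on to the ring at the end of the path. The step has a -49.9 kcal/mol reaction energy at ωB97M-V/def2-TZVP//B3LYP-D3(BJ)/def2-SVP in the gas phase, in electronic energy, between the minima at the two ends of the path. The step shows a -44.5 kcal/mol reaction energy at B3LYP-D3(BJ)/def2-SVP in the gas phase, in electronic energy, between the minima at the two ends of the path.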